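`Clc1cccc([C:1]#[N+:5][O-:7])c1.C[C:3]#[CH:9]>>C[c:3]1[c:1](-c2cccc(Cl)c2)[n:5][o:7][cH:9]1`

`Clc1cccc([C:1]#[N+:5][O-:7])c1.CO[C:3]#[CH:9]>>CO[c:3]1[c:1](-c2cccc(Cl)c2)[n:5][o:7][cH:9]1`

The two reactions drawn here belong to one class: read from left to right, each is a 1,3-dipolar cycloaddition of a nitrile oxide to an alkyne.

Same in both: the nitrile oxide carries a meta-chlorophenyl ring on C1, and C1 is triple-bonded to N5, which bears the formal plus charge and is bonded to O7, which bears the formal minus charge. The alkyne partner has its triple bond between C3 and C9, and C9 is the terminal carbon with a hydrogen. Two bonds form in each reaction: C1-C3 and O7-C9. No bond between two atoms breaks outright: the C1-N5 triple bond is a double bond in the product, the C3-C9 triple bond is too, and N5 and O7 stay joined with their formal charges gone. The one change is the group on C3. The methyl member has a methyl group there, so its alkyne is propyne; the methoxy member has a methoxy group, bonded through its oxygen, so its alkyne is methoxyacetylene. Either way the group sits directly on C3, an atom that gains a bond, and C9 at the other alkyne end keeps its hydrogen. The products are isoxazoles, rings of five atoms in the order O7, N5, C1, C3, C9: the aryl group on C1, and the methyl or methoxy group on C3.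

At 1.0 kcal/mol or less a gap counts as too close to call; both kinds of energy rest on the geometries computed at B3LYP-D3(BJ)/def2-SVP, and the harmonic frequencies are computed there too; the level and the medium stay the same throughout: B3LYP-D3(BJ)/def2-SVP, in the gas phase; either member's barrier starts from the separated molecules; a free energy here means 298.15 K and an ideal gas at 1 atm for every molecule; the free energy, unlike the electronic energy, counts that two separate molecules give up free motion to reach one saddle point.

In electronic energy, the methyl member has a barrier of 13.1 kcal/mol and the methoxy member one of 11.0 kcal/mol, a gap of 2.1 kcal/mol with the methoxy member as the lower.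

The methyl member comes to a barrier of 24.6 kcal/mol in free energy, the methoxy member to one of 23.5 kcal/mol; between the two lies a gap of 1.1 kcal/mol, the methoxy member being the lower.

The methyl member's barrier moves by +11.5 kcal/mol from electronic energy to free energy, the methoxy member's by +12.5 kcal/mol: the gap (the methoxy member's barrier less the methyl member's) goes from -2.1 kcal/mol to -1.1 kcal/mol and so moves by 1.0 kcal/mol.

Across 244 counted pairs of 171 reactions in this class, by size, the median move is 12.2 kcal/mol for a barrier and 0.6 kcal/mol for a gap, and eight gaps of ten move by 1.3 kcal/mol or less; of the 130 pairs with a called gap in electronic energy the order is the same in free energy for 106, the other way round for 1 and too close to call for 23; this pair is among those counted.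

For a further pair of this class, the estimate of the gap in free energy is the gap in electronic energy, to within 1.3 kcal/mol in eight cases of ten; against a gap's 0.6 kcal/mol, a barrier's own median move is 12.2 kcal/mol: twice as much or more; how true the harmonic treatment is lies outside these numbers.

This pair's own move of the gap, 1.0 kcal/mol, lies within the 1.3 kcal/mol that covers eight cases of ten; and the order stands: the lower barrier is the methoxy member's in electronic energy and in free energy.

How often such an estimate holds was counted on some computed cases of the class; for further cases it may hold less often.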